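The ring in which the bonds change has five atoms, and the drawing names each of them: `C[N:4]=[N+:5]=[N-:2].Fc1cccc(C[C:8]#[CH:9])c1>>C[n:4]1[n:5][n:2][cH:9][c:8]1Cc1cccc(F)c1`. N4, N5 and N2 belong to `CN=[N+]=[N-]`; C8 and C9 belong to `C#CCc1cccc(F)c1`. As drawn, from left to right, this step is a 1,3-dipolar cycloaddition of an azide to an alkyne.

Take nothing on trust, not even the numbering, and read the atoms off one at a time. N4 carries the methyl group. N5 stands in the middle of the nitrogen chain with the formal positive charge. N2 stands at the open end of that chain with the formal negative charge. C9 is the terminal carbon of the triple bond and holds its hydrogen. C8 is the inner carbon and holds the methylene group that leads to the fluorinated benzene ring. Now the product as drawn: N4 is bonded to N5 and C8, N2 is bonded to N5 and C9, and C8 is bonded to C9. Two bonds form, then: N4-C8 and N2-C9. N4-N5 and N5-N2 are drawn double in the azide, C8-C9 triple in the alkyne. The fluorine and the methyl carbon carry no label, and the drawing gives them no new bond.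

A drawing holds connections and nothing on distances or energies, and those need terms of their own. Read every energy as electronic energy at B3LYP-D3(BJ)/def2-SVP in the gas phase unless the sentence names something else, and every barrier as measured from the complex of the two partners. Bond orders are Wiberg bond orders in the IAO basis.

Each claim must now earn its place at a stated point of the path. What separates N4 from C8, and N2 from C9, at a point on the climb? 25% of the way along the stretch of the path in which the bonds change the electronic energy at B3LYP-D3(BJ)/def2-SVP in the gas phase lies 18.7 kcal/mol above the complex of the two partners; N4-C8 measures 2.28 Å (bond order 0.21), N2-C9 measures 2.18 Å (0.26).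

Where, then, does the transition state lie? The transition state lies at 30% of the stretch of the path in which the bonds change.

How high does that saddle point stand? The calculation gives a barrier of 19.1 kcal/mol above the complex of the two partners, in electronic energy at B3LYP-D3(BJ)/def2-SVP in the gas phase. The calculation's second figure for the same saddle point is a barrier of 23.8 kcal/mol above the complex of the two partners, in electronic energy at ωB97M-V/def2-TZVP//B3LYP-D3(BJ)/def2-SVP in the gas phase.

How far have the two forming bonds moved at that saddle point? The two forming bonds have made 22% of their change in bond order at the transition state, on average: by that measure (under 40% early, over 60% late) it is early; where it lies on the way, in per cent of the stretch, is another measure. The path has a single stage.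

Past the saddle point, what has become of N4-C8 and N2-C9? 76% of the way along the stretch of the path in which the bonds change the electronic energy at B3LYP-D3(BJ)/def2-SVP in the gas phase lies 22.8 kcal/mol below the complex of the two partners; N4-C8 measures 1.76 Å (bond order 0.87), N2-C9 measures 1.56 Å (1.06).

Careful: the point at 76% of that stretch is not the path's end: its energy stands 46.8 kcal/mol above the minimum at the product end of the path. The step has a reaction energy between the minima at the two ends of the path, in electronic energy at B3LYP-D3(BJ)/def2-SVP in the gas phase that comes to -69.6 kcal/mol.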